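`O=[C:2]1[CH:6]=[C:4](c2ccccn2)[C@@H:5]1F`

The reactant is a four-membered ring that holds a carbonyl group and one carbon-carbon double bond. C2 is the carbonyl carbon. C5, its ring neighbour, bears a fluorine and a hydrogen. C4 bears a pyridine ring, attached through the carbon next to the pyridine nitrogen, and C6, which lies between C2 and C4, bears a hydrogen. The step is drawn as `O=[C:2]1[CH:6]=[C:4](c2ccccn2)[C@@H:5]1F>>O=[C:2]=[CH:6]/[C:4](c1ccccn1)=[CH:5]/F`. Comparing the two sides, C2-C5 breaks, so the ring opens. C2-C6 rises to a double bond, C4-C5 rises to a double bond, and C6-C4 drops to a single bond. The step drawn here, read from left to right, is an electrocyclic ring opening of a cyclobutenone to a vinylketene.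

The saddle point and the minima on both sides were optimised at B3LYP-D3(BJ)/def2-SVP, and every other level below is a single-point calculation on those structures. How high is the barrier of this step? What sign does the reaction energy take? How far do both numbers differ from level to level? What follows is electronic energy at B3LYP-D3(BJ)/def2-SVP in the gas phase wherever nothing else is named, with each barrier counted from the reactant at its lowest located minimum. The step has a barrier of 21.8 kcal/mol in electronic energy above the reactant at its lowest located minimum at B3LYP-D3(BJ)/def2-SVP in the gas phase. Beside it stands a reaction energy of -2.3 kcal/mol in electronic energy between the separate, relaxed molecules of the two sides at B3LYP-D3(BJ)/def2-SVP in the gas phase.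

The remaining levels are taken one functional after another, and one basis set after another within each functional. The first of them gives a barrier of 21.6 kcal/mol in electronic energy above the reactant at its lowest located minimum at B3LYP-D3(BJ)/def2-TZVP//B3LYP-D3(BJ)/def2-SVP in the gas phase. Next comes a reaction energy of -1.5 kcal/mol in electronic energy between the separate, relaxed molecules of the two sides at B3LYP-D3(BJ)/def2-TZVP//B3LYP-D3(BJ)/def2-SVP in the gas phase. In electronic energy in the gas phase, the change from B3LYP-D3(BJ)/def2-SVP to B3LYP-D3(BJ)/def2-TZVP//B3LYP-D3(BJ)/def2-SVP moves the barrier, counted from the reactant at its lowest located minimum, by 0.1 kcal/mol, which counts as about the same.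

A second functional enters with two basis sets, and the same questions apply to each: how high is the barrier, and what is the reaction energy? The step has a barrier of 25.7 kcal/mol in electronic energy above the reactant at its lowest located minimum at M06-2X/6-31G(d)//B3LYP-D3(BJ)/def2-SVP in the gas phase. With it goes a reaction energy of 1.2 kcal/mol in electronic energy between the separate, relaxed molecules of the two sides at M06-2X/6-31G(d)//B3LYP-D3(BJ)/def2-SVP in the gas phase. In electronic energy in the gas phase, the change from B3LYP-D3(BJ)/def2-SVP to M06-2X/6-31G(d)//B3LYP-D3(BJ)/def2-SVP raises the barrier, counted from the reactant at its lowest located minimum, by 4.0 kcal/mol. The other basis set gives a barrier of 25.3 kcal/mol in electronic energy above the reactant at its lowest located minimum at M06-2X/def2-TZVP//B3LYP-D3(BJ)/def2-SVP in the gas phase. Beside it stands a reaction energy of 0.1 kcal/mol in electronic energy between the separate, relaxed molecules of the two sides at M06-2X/def2-TZVP//B3LYP-D3(BJ)/def2-SVP in the gas phase. In electronic energy in the gas phase, the change from B3LYP-D3(BJ)/def2-SVP to M06-2X/def2-TZVP//B3LYP-D3(BJ)/def2-SVP raises the barrier, counted from the reactant at its lowest located minimum, by 3.5 kcal/mol.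

A third functional completes the series, again with two basis sets. The calculation yields a barrier of 26.8 kcal/mol in electronic energy above the reactant at its lowest located minimum at ωB97X-D/def2-SVP//B3LYP-D3(BJ)/def2-SVP in the gas phase. With it goes a reaction energy of 2.2 kcal/mol in electronic energy between the separate, relaxed molecules of the two sides at ωB97X-D/def2-SVP//B3LYP-D3(BJ)/def2-SVP in the gas phase. In electronic energy in the gas phase, the change from B3LYP-D3(BJ)/def2-SVP to ωB97X-D/def2-SVP//B3LYP-D3(BJ)/def2-SVP raises the barrier, counted from the reactant at its lowest located minimum, by 5.1 kcal/mol. The last level gives a barrier of 26.9 kcal/mol in electronic energy above the reactant at its lowest located minimum at ωB97X-D/6-311+G(d,p)//B3LYP-D3(BJ)/def2-SVP in the gas phase. Next comes a reaction energy of 3.8 kcal/mol in electronic energy between the separate, relaxed molecules of the two sides at ωB97X-D/6-311+G(d,p)//B3LYP-D3(BJ)/def2-SVP in the gas phase. In electronic energy in the gas phase, the change from B3LYP-D3(BJ)/def2-SVP to ωB97X-D/6-311+G(d,p)//B3LYP-D3(BJ)/def2-SVP raises the barrier, counted from the reactant at its lowest located minimum, by 5.1 kcal/mol.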